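In `C[SiH2:9][CH2:7][CH:6](F)[F:5]`, Si9 carries a methyl group and two hydrogens and is bonded to the methylene carbon C7; the next carbon along, C6, carries one hydrogen and two fluorines, one of them labelled F5. The reaction as drawn is `C[SiH2:9][CH2:7][CH:6](F)[F:5]>>C[SiH2:9][F:5].F[CH:6]=[CH2:7]`. As drawn, from left to right, this step is a four-centre beta-elimination of a 2-substituted ethylsilane. Si9-F5 forms, Si9-C7 and C6-F5 break, and C7-C6 rises to a double bond. The methyl group on Si9 stays in place in `C[SiH2]F`, and the second fluorine stays on C6 in `C=CF`.

From these structures the forecaster expected the path to run in one concerted stage through a single transition state. The forecaster thought the step would be costly because silicon would not easily expand its coordination, a mistaken premise, since silicon in general does so readily, especially with fluorine. It reasoned that the four-centre arrangement would give poor overlap and that the carbon-fluorine bond would be strong. The forecaster reasoned that silicon would be the electrophilic site and fluorine the nucleophilic one, so that Si9-F5 should change before C6-F5. The forecaster reasoned that the product side would be considerably more stable. It expected the four-centre arrangement to be only partly developed at the transition state. The forecaster judged that the transition state would be central because the carbon-fluorine bond would need to be stretched there already.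

Unless something else is named, barriers are counted from the minimum at the reactant end of the path and given in electronic energy, in the gas phase, at B3LYP-D3(BJ)/def2-SVP. By bond order is meant the Wiberg bond order in the IAO basis.

The atoms to watch on the climb are Si9 and F5, along with the bonds Si9-C7 and C6-F5: at 27% of the stretch of the path in which the bonds change, the electronic energy at B3LYP-D3(BJ)/def2-SVP in the gas phase is 25.6 kcal/mol above the minimum at the reactant end of the path, with Si9-F5 at 2.08 Å (bond order 0.16), Si9-C7 at 1.99 Å (0.78), C6-F5 at 1.57 Å (0.68).

How high is the saddle point? The calculation gives a barrier of 38.3 kcal/mol above the minimum at the reactant end of the path, in electronic energy at ωB97M-V/def2-TZVP//B3LYP-D3(BJ)/def2-SVP in the gas phase, beside a barrier of 41.0 kcal/mol above the minimum at the reactant end of the path, in electronic energy at B3LYP-D3(BJ)/def2-SVP in the gas phase. The blind forecast of 40.0 kcal/mol for the barrier in electronic energy above the minimum at the reactant end of the path at B3LYP-D3(BJ)/def2-SVP in the gas phase turned out 1.0 kcal/mol too low, which counts as a hit.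

Where does the transition state lie? The transition state lies at 52% of the stretch of the path in which the bonds change. C6-F5 is further along than Si9-C7 at the transition state. As for its position, the blind forecast that the transition state would be central holds: judged by how far the bond changes have come at the transition state, 54% on average (under 40% early, over 60% late), the transition state is central; the per cent of the stretch says where it lies on the way, which is another measure. The blind forecast that Si9-F5 would change before C6-F5 along the path stays open: the calculation does not settle it.

Beyond the saddle point, the bonds to read are again Si9-F5, Si9-C7 and C6-F5: at 74% of the stretch of the path in which the bonds change, the electronic energy at B3LYP-D3(BJ)/def2-SVP in the gas phase is 31.7 kcal/mol above the minimum at the reactant end of the path, with Si9-F5 at 1.74 Å (bond order 0.54), Si9-C7 at 2.35 Å (0.23), C6-F5 at 2.15 Å (0.07). From the point at 74% of that stretch the energy has 37.5 kcal/mol yet to fall to the minimum at the product end of the path. The calculation gives a reaction energy of -5.8 kcal/mol between the minima at the two ends of the path, in electronic energy at B3LYP-D3(BJ)/def2-SVP in the gas phase. The blind forecast that the path would run in one stage holds: the path runs in one stage.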